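Take nothing on trust here, the drawing included. At the reactant end of the path lie two molecules, `C[S:1]C` and `CC[C@@H](C)[CH2:8][F:3]`. The sulfide has one sulfur, S1, bonded to two methyl carbons. In the other molecule the fluorine F3 is bonded to the methylene carbon C8, and C8 is bonded to a stereocentre that carries a methyl group, an ethyl group and a hydrogen. Written out with its labels, the reaction is `C[S:1]C.CC[C@@H](C)[CH2:8][F:3]>>CC[C@@H](C)[CH2:8][S+:1](C)C.[F-:3]`.

As drawn, from left to right, this step is a bimolecular alkylation of a sulfide by an alkyl halide to a sulfonium salt.

Count the changes on the drawing. One bond forms, S1-C8, and one breaks, C8-F3. C8 is the one atom that belongs to both. The stereocentre next to it keeps its four bonds as drawn, and the two methyl carbons stay on S1. The left-hand side holds no formal charge. On the right-hand side S1 holds three carbons and a positive formal charge, and F3 stands alone with a negative one.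

That much anyone can read from the lines. What the lines leave open goes down as questions. Where does the transition state lie? How high does it stand? Where do the atoms stand on either side of it?

Terms come next. What follows is electronic energy at B3LYP-D3(BJ)/ma-def2-SVP (with p functions on hydrogen) in a conductor-like polarizable continuum model of acetonitrile wherever nothing else is named, with each barrier counted from the complex of the two partners; the geometries were optimised in that medium too. Likewise, by bond order is meant the Wiberg bond order in the IAO basis, by charge the IAO charge.

Now to the atoms themselves. Where do S1, C8 and F3 stand on the way up? At 28% of the stretch of the path in which the bonds change the electronic energy at B3LYP-D3(BJ)/ma-def2-SVP (with p functions on hydrogen) in a conductor-like polarizable continuum model of acetonitrile is 23.9 kcal/mol above the complex of the two partners, with S1-C8 at 2.58 Å (bond order 0.19), C8-F3 at 1.76 Å (0.57).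

S1, C8 and F3 stay under scrutiny. Where, then, does the transition state lie? The transition state lies at 55% of the stretch of the path in which the bonds change. And judged by the bond changes, what sort of transition state is it? Judged by how far the bond changes have come at the transition state, 60% on average (under 40% early, over 60% late), the transition state is central; the per cent of the stretch says where it lies on the way, which is another measure. Along the path the bonds change in one stage.

A location is still no height. How high is the transition state, counted at two levels? The climb comes out as a barrier of 30.9 kcal/mol in electronic energy above the complex of the two partners at B3LYP-D3(BJ)/ma-def2-SVP (with p functions on hydrogen) in a conductor-like polarizable continuum model of acetonitrile. Beside it stands a barrier of 37.3 kcal/mol in electronic energy above the complex of the two partners at ωB97M-V/def2-TZVP//B3LYP-D3(BJ)/ma-def2-SVP (with p functions on hydrogen) in a conductor-like polarizable continuum model of acetonitrile.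

The sceptic now turns to the far side of the saddle point. What do S1-C8 and C8-F3 look like there? At 77% of the stretch of the path in which the bonds change the electronic energy at B3LYP-D3(BJ)/ma-def2-SVP (with p functions on hydrogen) in a conductor-like polarizable continuum model of acetonitrile is 27.4 kcal/mol above the complex of the two partners, with S1-C8 at 2.14 Å (bond order 0.73), C8-F3 at 2.26 Å (0.12).

The point at 77% of that stretch is not the path's end: its energy stands 19.6 kcal/mol above the minimum at the product end of the path. The calculation gives the step a reaction energy in electronic energy between the minima at the two ends of the path at B3LYP-D3(BJ)/ma-def2-SVP (with p functions on hydrogen) in a conductor-like polarizable continuum model of acetonitrile that comes to 7.8 kcal/mol.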